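Two carbon groups sit on the ring of `Cc1ccc(-[n:7]2[n:3][n:6][c:9](C)[n:2]2)cc1`, and both stand on atoms that take part in the step. N7 carries a para-methylphenyl group, bonded through an aryl ring carbon, and C9 carries a methyl group. The aryl ring bears its own methyl group, para to N7, and that group is bonded to no reacting atom. The five ring atoms run N7, N3, N6, C9, N2 and back to N7, so the ring holds four nitrogens and one carbon. N7 is bonded to N3, N2 and the aryl carbon; C9 is bonded to N6, N2 and the methyl carbon. N2, N3 and N6 carry no substituent. N2 stands between the two substituted atoms, N3 has the aryl-bearing N7 as a neighbour, and N6 has the methyl-bearing C9 as a neighbour. The reaction as drawn is `Cc1ccc(-[n:7]2[n:3][n:6][c:9](C)[n:2]2)cc1>>Cc1ccc([N-:7][N+:2]#[C:9]C)cc1.[N:3]#[N:6]`. As drawn, from left to right, this step is a loss of dinitrogen from a 2,5-disubstituted tetrazole to a nitrile imine.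

Two bonds break, C9-N6 and N7-N3. Both are ring bonds, and between them they cut the ring into two fragments: N3 and N6 on one side, and N7, N2 and C9 on the other. The first fragment leaves as dinitrogen, in which N3-N6 is drawn as a triple bond. Neither of its atoms carries a group, in the ring or in the product. The second fragment stays as an open chain running from N7 through N2 to C9, with the aryl group at the N7 end and the methyl group at the C9 end. Both substituents thus stay on the nitrile imine, each on the atom that bore it in the ring. In that chain C9-N2 is drawn as a triple bond, N2 bears a formal positive charge and N7 a formal negative charge, whereas the reactant as drawn has no formal charges. Every connection in the two products already exists in the ring, so the step joins no atoms that were apart.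

At B3LYP-D3(BJ)/def2-SVP in the gas phase: electronic energies, counted from the minimum at the reactant end of the path; a bond's progress is the share made of its change in Wiberg bond order between the path's two ends. The barrier comes to 39.7 kcal/mol, the reaction energy to +19.7 kcal/mol. At the saddle point C9-N6 measures 1.78 Å (bond order 0.53) and N7-N3 measures 2.19 Å (bond order 0.31). 68%: so far, on the mean, the two breaking bonds have come at the saddle point; over 74 steps of the class, computed alike, the median is 68%, and the middle eight tenths run from 67% to 71%: this step lies at that median. Cut in two at their median reaction energy, +20.4 kcal/mol, these steps stand so: the less uphill half has its saddle points at a median of 68%, the other half at 69%: within a point of each other: in this class the two halves do not part; this step is of the less uphill half. Three classes computed alike, in the order of their median reaction energies, each with that median and with the median of how far the bonds have come at its saddle points: 78 steps of the kind a Diels-Alder reaction with an alkyne as the dienophile: -54.9 kcal/mol, 29%; 195 steps of the kind a rearrangement of an isocyanide to a nitrile: -19.3 kcal/mol, 61%; this step's own class, 74 steps: +20.4 kcal/mol, 68%. In this step's class the bonds have come within 3 points of the class's median in eight of ten or more of the steps: so much to allow for on a next step of the class.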